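Let us begin with what the forecaster could see: the structures, the bonds that change, the level and the medium. It could see no number from any calculation. Here is the reaction on the board: `[N:8](=[CH:9]\c1ccc(cc1)Nc1nncs1)/c1ccc(cc1)F.C1C[C:1](=[CH:10]CO1)[N:4]1[C@H]([C:3](=O)[OH:2])CCC1>>s1c(Nc2ccc(cc2)[C@H:9]([C@@H:10]2COCC/[C:1]2=[N+:4]2\[C@@H](CCC2)[C:3]([O-:2])=O)[NH:8]c2ccc(cc2)F)nnc1`. In kind, the step is an addition of a proline enamine to an imine.

Let us read the drawing together. The substrate holds N8 and C9 in its double bond, with a fluorophenyl ring on N8 and a second aryl ring on C9. The pyranone proline enamine holds C1 and C10 in its double bond, with the proline nitrogen N4 on C1. That same molecule carries the acid group, made up of C3, O2, H2 and a second oxygen. In the product C9-C10 is a new bond, N8-H2 forms and H2-O2 breaks. N8-C9 drops to a single bond, C1-C10 falls to a single bond, and N4-C1 turns into a double bond. The product carries a formal plus charge on N4 and a formal minus charge on O2.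

Now we retell the forecaster's reasoning. The forecaster pictured C10 adding to C9 in a cyclic arrangement, with the acid delivering H2 to N8. It reasoned that the aryl group on C9 should lower the electrophilicity of that carbon slightly. The forecaster judged that the enamine should be reasonably nucleophilic. The forecaster argued that a strong contact between acid and imine should offset much of the intrinsic barrier, and that dispersion between these large partners should help. It expected the bound partners to lie below the isolated molecules. It concluded that the transition state should sit above them, by less than the intrinsic barrier. For the proton the forecaster reasoned that N8 should grow strongly basic as C9-C10 forms. It expected the transfer to be advanced at the transition state. The same contact should place H2 near the midpoint between O2 and N8, slightly closer to O2.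

We turn to the calculation. Behind both energies and geometries stands the neural network potential OrbMol v2. Gas-phase electronic energy is meant, measured from the isolated molecules.

How high does the saddle point stand? For the step on the board the computation yields a 3.0 kcal/mol barrier. The blind forecast of 5.0 kcal/mol for the barrier came out 2.0 kcal/mol too high. For the step as a whole we write down a -10.8 kcal/mol reaction energy between the separated, relaxed molecules of both sides. The path started from one initial conformer.

What does the saddle point look like? The bond orders are of Wiberg's kind, from GFN2-xTB. Take the new carbon-carbon contact: the computed structure has C9-C10 of length 2.23 Å in the transition structure and C9-C10 with a bond order of 0.32. Beside it we write C9-C10 at 1.59 Å at the end of the path. The enamine part shows C1-C10 with a bond order of 1.37 at the transition state and N4-C1 with a bond order of 1.36. The imine and the acid group contribute N8-C9 with a bond order of 1.35 and O2-C3 with a bond order of 1.41. The two bonds to H2 show H2-O2 with a bond order of 0.09 and N8-H2 with a bond order of 0.80.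

Now the lengths around the proton. On the oxygen side we have an H2-O2 length of 0.98 Å at the reactant end and H2-O2 at 1.65 Å at the transition state. The guess of 1.20 Å for H2-O2 ended up 0.45 Å too short. On the nitrogen side we have an N8-H2 length of 1.02 Å at the path's product end and N8-H2 at 1.05 Å at the transition state. The guess of 1.32 Å for N8-H2 was 0.27 Å too long. The potential imitates ωB97M-V/def2-TZVPD. The energy of the saddle point was lowered by three tenths of a kcal/mol, a correction fitted to DFT on similar steps. Zero-point energy is missing from the electronic energies, and a hydrogen moves in this step.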